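Question: for the cycloaddition `Cl[c:5]1o[cH:7][cH:4][cH:3]1.O=C1C=CC(=O)[CH:2]=[C:1]1Cl>>O=C1C=CC(=O)[C@@H:2]2[C@:5]3(Cl)O[C@@H:7]([CH:4]=[CH:3]3)[C@:1]12Cl`, how high is the barrier at each of four levels of theory when the geometries stay those of a single level?

At the saddle point the reacting atoms C1, C2, C5, C3, C4 and C7 form a ring of six, and the shape is exo. The ring can be read off the two molecules. In `Cl[c:5]1o[cH:7][cH:4][cH:3]1` the four carbons C5, C3, C4 and C7 run around the furan ring, with the chlorine on C5 and the ring oxygen between C5 and C7. In `O=C1C=CC(=O)[CH:2]=[C:1]1Cl` the pair C1 and C2 is a double bond of the quinone ring, and C1 bears the chlorine. Two bonds form: C5-C2 is a new bond, and C7-C1 is a new bond. Inside the ring, C5-C3 drops to a single bond, C4-C7 drops to a single bond, and C2-C1 drops to a single bond, while C3-C4 rises to a double bond. The product `O=C1C=CC(=O)[C@@:1]2(Cl)[C@@H:7]3[CH:4]=[CH:3][C@@:5](Cl)(O3)[C@@H:2]12` keeps the oxygen as a bridge between C5 and C7, and the other double bond of the quinone ring stays as drawn.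

The saddle point and the minima on both sides were optimised at B3LYP-D3(BJ)/def2-SVP; every other level enters as a single point on those structures. What does each level give for the barrier? What does each give for the reaction energy? By how much does each barrier differ from that of the geometry's own level?

One convention comes before the energies: unless something else is named, an energy here is an electronic energy at B3LYP-D3(BJ)/def2-SVP in the gas phase, and a barrier is counted from the separated molecules.

For the barriers, the barrier in electronic energy above the separated molecules in the gas phase, always with the saddle point and the minima on both sides as optimised at B3LYP-D3(BJ)/def2-SVP, comes to 14.7 kcal/mol at B3LYP-D3(BJ)/def2-SVP, 14.9 kcal/mol at M06-2X/6-311+G(d,p), 10.6 kcal/mol at PBE0-D3(BJ)/def2-SVP and 18.3 kcal/mol at ωB97X-D/6-311+G(d,p).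

The reaction energies come next. The geometry's own level yields a -6.4 kcal/mol reaction energy in electronic energy between the separate, relaxed molecules of the two sides at B3LYP-D3(BJ)/def2-SVP in the gas phase. The second level in the list returns a -11.2 kcal/mol reaction energy in electronic energy between the separate, relaxed molecules of the two sides at M06-2X/6-311+G(d,p)//B3LYP-D3(BJ)/def2-SVP in the gas phase. With the third level the step has a -14.7 kcal/mol reaction energy in electronic energy between the separate, relaxed molecules of the two sides at PBE0-D3(BJ)/def2-SVP//B3LYP-D3(BJ)/def2-SVP in the gas phase. The fourth level assigns a -10.7 kcal/mol reaction energy in electronic energy between the separate, relaxed molecules of the two sides at ωB97X-D/6-311+G(d,p)//B3LYP-D3(BJ)/def2-SVP in the gas phase.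

Now the shifts against the geometry's own level, in the same order. For the second level, in electronic energy in the gas phase, the change from B3LYP-D3(BJ)/def2-SVP to M06-2X/6-311+G(d,p)//B3LYP-D3(BJ)/def2-SVP moves the barrier, counted from the separated molecules, by 0.2 kcal/mol, which counts as about the same. For the third, in electronic energy in the gas phase, the change from B3LYP-D3(BJ)/def2-SVP to PBE0-D3(BJ)/def2-SVP//B3LYP-D3(BJ)/def2-SVP lowers the barrier, counted from the separated molecules, by 4.1 kcal/mol. For the fourth, in electronic energy in the gas phase, the change from B3LYP-D3(BJ)/def2-SVP to ωB97X-D/6-311+G(d,p)//B3LYP-D3(BJ)/def2-SVP raises the barrier, counted from the separated molecules, by 3.6 kcal/mol.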